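The groups on and next to the reacting atoms can be read off the reaction as drawn: `C[c:10]1[n:3][n:7][cH:11][n:6][n:9]1.C[C:4](C=O)=[CH2:8]>>C[C@:10]12[N:3]=[N:7][C@H:11]([N:6]=[N:9]1)[C@@:4](C)(C=O)[CH2:8]2`. The six-membered ring of `C[c:10]1[n:3][n:7][cH:11][n:6][n:9]1` holds four nitrogen atoms and two carbon atoms, and the two carbons, C10 and C11, stand opposite each other across it. C10 carries a methyl group and has N3 and N9 as ring neighbours; C11 carries a hydrogen and has N7 and N6 as ring neighbours. The other reactant, `[CH2:8]=[C:4](C)C=O`, has a terminal methylene carbon, C8, doubly bonded to C4, and C4 carries a methyl group and a formyl group. Neither reactant bears a formal charge.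

Two pairings of these atoms are open to the two reactants: C8 can meet C10 while C4 meets C11, or C8 can meet C11 while C4 meets C10. The product as drawn has the former pairing, with the methylene carbon on the methyl-bearing ring carbon and the substituted carbon on the hydrogen-bearing ring carbon. Two bonds form in this step, C10-C8 and C11-C4. C10 and C11 end up as the bridgeheads of a bicyclic cage, linked by three bridges of two atoms each: N3 and N7, N9 and N6, C8 and C4. C4 is now a quaternary carbon, bonded to C8, C11, the methyl group and the formyl group. The formyl carbon and oxygen bear no label and take no part in the bond changes.

The transition state of this step has the formyl carbonyl group s-trans to the reacting C8-C4 double bond. How high does it lie above the two partners?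

No structure was relaxed in a solvent: each number there rests on single points at the gas-phase geometries and is set against the gas phase; energies are electronic, at B3LYP-D3(BJ)/def2-SVP, the barrier counted from the complex of the two partners; 0.5 kcal/mol or less counts as about the same. The calculation gives this step a barrier of 17.9 kcal/mol in the gas phase. In the conductor-like model acetonitrile lowers the barrier by 1.1 kcal/mol and toluene lowers it by 0.6 kcal/mol. In SMD acetonitrile lowers the barrier by 0.3 kcal/mol and toluene raises it by 1.0 kcal/mol: the first counts as about the same as in the gas phase. For toluene SMD leaves the barrier 1.6 kcal/mol above the conductor-like model's, the larger of the two gaps between the models. The charges are IAO charges. The labelled atoms are the six ring atoms C10, N3, N7, C11, N6 and N9 and the two alkene carbons C8 and C4; at them C10-C8 and C11-C4 form, C8-C4, C10-N3, C10-N9, C11-N6 and C11-N7 drop to single bonds, and N3-N7 and N9-N6 rise to double bonds. At the transition state the labelled atoms bear about as much charge, signs aside, as at the reactant end of the path. Of every 100 steps computed alike whose labelled atoms bear about as much charge, signs aside, at the transition state, acetonitrile in the conductor-like model lowers the barrier in 48, leaves it about the same in 35 and raises it in 17: this step is one of the 48 with the lower barrier; in SMD acetonitrile leaves this step's barrier about the same.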